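`C[Si](C)(C)[N:4]=[N+:1]=[N-:2].C/[CH:9]=[CH:5]\[N+](=O)[O-]`

The ring in which the bonds change is made of five reacting atoms at the saddle point, N4, N1, N2, C5 and C9, in this reaction: `C[Si](C)(C)[N:4]=[N+:1]=[N-:2].C/[CH:9]=[CH:5]\[N+](=O)[O-]>>C[Si](C)(C)[N:4]1[N:1]=[N:2][C@H:5]([N+](=O)[O-])[C@@H:9]1C`. As drawn, from left to right, this step is a 1,3-dipolar cycloaddition of an azide to an alkene.

What do the drawn structures put on these atoms? N4, N1 and N2 form a chain of three nitrogens, with N1 in the middle. N1 carries a formal positive charge and N2 a formal negative charge. N4 is bonded to a silicon atom that bears three methyl groups. C5 and C9 are joined by a double bond. C5 carries the nitro group, and C9 carries a methyl group.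

Which bonds must change to reach the product? N4-C9 forms, a new bond from the silicon-bearing nitrogen to the carbon with the methyl group. N2-C5 forms, a new bond from the other end of the chain to the carbon with the nitro group. N4-N1 drops to a single bond. C9-C5 drops to a single bond.

Where do the structures come from? The saddle point and the minima on both sides were optimised at B3LYP-D3(BJ)/def2-SVP in gas phase, and every other level here is a single point on those geometries. The setting, unless another is named: electronic energy, B3LYP-D3(BJ)/def2-SVP, the gas phase, with a barrier measured from the separated molecules.

What is open? How high does the saddle point stand at each level, what is the reaction energy at each, and how far does each barrier lie from the one at the level of the geometries?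

Begin with that level. The calculation arrives at a barrier that comes to 14.6 kcal/mol above the separated molecules, in electronic energy at B3LYP-D3(BJ)/def2-SVP in the gas phase. For the two sides of the reaction it has a -20.5 kcal/mol reaction energy between the separate, relaxed molecules of the two sides, in electronic energy at B3LYP-D3(BJ)/def2-SVP in the gas phase.

What does M06-2X/6-311+G(d,p) make of this step? Its single points yield a barrier that comes to 17.8 kcal/mol above the separated molecules, in electronic energy at M06-2X/6-311+G(d,p)//B3LYP-D3(BJ)/def2-SVP in the gas phase. The two sides come to a -25.4 kcal/mol reaction energy between the separate, relaxed molecules of the two sides, in electronic energy at M06-2X/6-311+G(d,p)//B3LYP-D3(BJ)/def2-SVP in the gas phase. Set against B3LYP-D3(BJ)/def2-SVP, M06-2X/6-311+G(d,p)//B3LYP-D3(BJ)/def2-SVP raises the barrier, counted from the separated molecules, by 3.2 kcal/mol; both barriers are in electronic energy in the gas phase.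

And ωB97M-V/def2-TZVP? Here the saddle point stands at a barrier that comes to 19.9 kcal/mol above the separated molecules, in electronic energy at ωB97M-V/def2-TZVP//B3LYP-D3(BJ)/def2-SVP in the gas phase. The reaction itself comes out as a -24.0 kcal/mol reaction energy between the separate, relaxed molecules of the two sides, in electronic energy at ωB97M-V/def2-TZVP//B3LYP-D3(BJ)/def2-SVP in the gas phase. Set against B3LYP-D3(BJ)/def2-SVP, ωB97M-V/def2-TZVP//B3LYP-D3(BJ)/def2-SVP raises the barrier, counted from the separated molecules, by 5.3 kcal/mol; both barriers are in electronic energy in the gas phase.

That leaves ωB97X-D/def2-TZVP. Its single points yield a barrier that comes to 22.2 kcal/mol above the separated molecules, in electronic energy at ωB97X-D/def2-TZVP//B3LYP-D3(BJ)/def2-SVP in the gas phase. For the two sides there is a -20.8 kcal/mol reaction energy between the separate, relaxed molecules of the two sides, in electronic energy at ωB97X-D/def2-TZVP//B3LYP-D3(BJ)/def2-SVP in the gas phase. Set against B3LYP-D3(BJ)/def2-SVP, ωB97X-D/def2-TZVP//B3LYP-D3(BJ)/def2-SVP raises the barrier, counted from the separated molecules, by 7.6 kcal/mol; both barriers are in electronic energy in the gas phase.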